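As drawn, the two cases share one diene, `C[C:2]1=[CH:1][CH:8]=[CH:7]C1`, whose five-membered ring carries a methyl group on C2, and they differ in the aldehyde. In `[O:4]=[CH:6]C(F)F` the carbonyl carbon C6 bears a difluoromethyl group; in `CC(=O)OCC=O` it bears an acetoxymethyl group. The two reactions are `C[C:2]1=[CH:1][CH:8]=[CH:7]C1.FC(F)[CH:6]=[O:4]>>C[C@@:2]12C[C@@H:7]([CH:8]=[CH:1]1)[C@H:6](C(F)F)[O:4]2` and `C[C:2]1=[CH:1][CH:8]=[CH:7]C1.CC(=O)OC[CH:6]=[O:4]>>CC(=O)OC[C@@H:6]1[C@@H:7]2C[C@@:2](C)([CH:1]=[CH:8]2)[O:4]1`. C2 and C7 are the ends of the diene, and two bonds form, C7-C6 and C2-O4. C1-C2 and C7-C8 drop to single bonds, C8-C1 rises to a double bond, and C6-O4 drops to a single bond. The group that varies therefore sits directly on an atom that gains a bond.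

The forecaster reasoned that the diene would give electrons into the empty orbital of the carbonyl group, and that a lower-lying orbital would mean a lower barrier. It judged the acetoxymethyl group to be mildly withdrawing, with the intervening methylene expected to dampen the pull of its oxygen. It expected the ester carbonyl to be too remote to conjugate with the aldehyde. The forecaster argued that the two fluorines one carbon from C6 would exert a much stronger inductive pull and bring the empty orbital down in energy. It also reasoned that the difluoromethyl aldehyde would be less stable in its ground state. The forecaster expected the difluoromethyl member to have the lower barrier and ventured a figure for the gap.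

The setting, unless another is named: electronic energy, ωB97M-V/def2-TZVP//B3LYP-D3(BJ)/def2-SVP, the gas phase, with a barrier measured from the separated molecules. The blind forecast that the difluoromethyl member would have the lower barrier holds: the barrier in electronic energy above the separated molecules at ωB97M-V/def2-TZVP//B3LYP-D3(BJ)/def2-SVP in the gas phase for the acetoxymethyl member, 16.5 kcal/mol, is higher than that for the difluoromethyl member, 11.3 kcal/mol. On the size of the separation, the blind forecast of 3.0 kcal/mol for the gap by which the difluoromethyl member would lie below the other, both barriers taken in electronic energy above the separated molecules at ωB97M-V/def2-TZVP//B3LYP-D3(BJ)/def2-SVP in the gas phase, came out 2.2 kcal/mol too small. In the calculation, the barrier in electronic energy above the separated molecules at ωB97M-V/def2-TZVP//B3LYP-D3(BJ)/def2-SVP in the gas phase of the acetoxymethyl member lies 5.2 kcal/mol above that of the difluoromethyl member.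

The transition state of each member is exo, with the six reacting atoms in a ring. The group stands on C6. The next bond to ask about is C7-C6. The optimised structures have C7-C6 at 1.95 Å and C2-O4 at 2.19 Å at the transition state of the difluoromethyl member, against C7-C6 at 1.96 Å and C2-O4 at 2.15 Å at the transition state of the acetoxymethyl member. Bond orders are Wiberg bond orders in the IAO basis, at B3LYP-D3(BJ)/def2-SVP. The two members are about the same in the C7-C6 distance, the mean share of their change in bond order that the two forming bonds have made and the synchronicity, all at the transition state. Turning to C2-O4, C2-O4 at the transition state of the acetoxymethyl member, 2.15 Å, is shorter than that bond at the transition state of the difluoromethyl member, 2.19 Å. Within each member the two forming bonds can be set side by side: at the transition state of the difluoromethyl member, C2-O4 is less advanced than C7-C6, and at the transition state of the acetoxymethyl member, C2-O4 is less advanced than C7-C6. As for the position along the path, the transition state is central in both members.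

The step ends at the products `C[C@]12C=C[C@H](C1)[C@H](C(F)F)O2` and `CC(=O)OC[C@H]1O[C@]2(C)C=C[C@H]1C2`. Between these end points and their reactants, the reaction energy in electronic energy between the separate, relaxed molecules of the two sides at ωB97M-V/def2-TZVP//B3LYP-D3(BJ)/def2-SVP in the gas phase for the difluoromethyl member, -20.8 kcal/mol, is lower than that for the acetoxymethyl member, -15.3 kcal/mol. For the method behind the geometries, the barrier in electronic energy above the separated molecules at B3LYP-D3(BJ)/def2-SVP in the gas phase for the difluoromethyl member, 7.3 kcal/mol, is lower than that for the acetoxymethyl member, 12.8 kcal/mol.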